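Which bonds change between the named atoms when the pyridine and the peracid of this step react? The step as drawn is `Fc1ccc(-c2cc[n:7]cc2)cc1.C[C:2](=[O:4])[O:5][OH:1]>>Fc1ccc(-c2cc[n+:7]([O-:1])cc2)cc1.C[C:2]([OH:4])=[O:5]`. As drawn, from left to right, this step is an oxidation of a pyridine at nitrogen to its N-oxide by a peracid.

N7 stands in a six-membered ring, and its two neighbours are ring carbons, each bearing a hydrogen. It carries no substituent of its own. The ring carbon opposite N7 bears a phenyl ring, and that phenyl ring has a fluorine on its carbon opposite the link between the two rings. In the peracid, C2 bears a methyl group and is joined to O4 by a double bond and to O5 by a single bond. O5 is bonded to O1 in a peroxide link, and O1 carries H1.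

The new N7-O1 bond forms, and O1-O5 breaks. The O1-H1 bond breaks as well, and H1 passes to O4, where the H1-O4 bond forms. C2-O4 drops to a single bond, and O5-C2 rises to a double bond. In the oxide product, N7 carries a formal positive charge and O1 a formal negative charge. The other product is acetic acid.

The structures are the gas-phase ones throughout, and a solvent model is laid on them in single-point calculations; barriers are told in electronic energy, at B3LYP-D3(BJ)/def2-SVP; as its zero a barrier has the separated molecules. For this step a barrier of 7.2 kcal/mol in a conductor-like polarizable continuum model of acetonitrile stands beside one of 8.6 kcal/mol in the SMD (solvation model based on density) continuum model of acetonitrile: a change of +1.4 kcal/mol. In the class as counted, 55 steps, the barrier shifts by a median of +1.4 kcal/mol, in eight of ten steps by +0.9 kcal/mol to +1.7 kcal/mol; this step, itself counted, lies within that span. For a further step that belongs to this class, its barrier in the conductor-like model of acetonitrile plus 1.4 kcal/mol stands for the one in the SMD model of acetonitrile; the margin that goes with the estimate is 0.5 kcal/mol (so far does the span reach from its median); the margin is as wide as the shift scatters in the class and says nothing of a model's accuracy. For the step at hand, 7.2 kcal/mol plus 1.4 kcal/mol gives 8.6 kcal/mol, the very value computed in the SMD model of acetonitrile, to the tenth; with nothing added the gap would be 1.4 kcal/mol.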